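`[H]/[N:3]=[C:9](\O)[O:5][C:4](=C)N`

Let us draw the ring in which the bonds change: N3, C9, O5 and C4, a ring of four atoms that the reacting atoms form at the saddle point. Here is the whole step on the board: `[H]/[N:3]=[C:9](\O)[O:5][C:4](=C)N>>C=[C:4](N)[NH:3][C:9](O)=[O:5]`. In the reactant `[H]/[N:3]=[C:9](\O)[O:5][C:4](=C)N`, C9 carries a hydroxyl group, a double bond to N3 and a single bond to O5, and O5 in turn holds C4, the carbon that bears the amino group and the methylene end. In the product `C=[C:4](N)[NH:3][C:9](=[O:5])O`, C4 has moved over to nitrogen. We read the changes off the drawing. C4-N3 forms. C4-O5 breaks. C9-O5 rises to a double bond, and C9-N3 drops to a single bond. So the group on C4 migrates from oxygen to nitrogen across C9, and the imine end becomes a carbonyl end.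

Now we need energies, and for these a convention: the level is B3LYP-D3(BJ)/def2-SVP in the gas phase and the energies are given in electronic energy, unless something else is named; a barrier is counted from the minimum at the reactant end of the path. The saddle point and the minima on both sides were optimised there, and every other level is a single point on those structures.

What do we want to know? How high is the climb to this four-atom ring? How much does the number move when we change the functional and the basis set? And what does the dispersion term do?

We begin with the barriers. The calculation gives that with the saddle point and the minima on both sides kept as optimised at B3LYP-D3(BJ)/def2-SVP, the barrier in electronic energy above the minimum at the reactant end of the path in the gas phase comes to 40.3 kcal/mol at B3LYP/def2-SVP, 45.1 kcal/mol at M06-2X/def2-TZVP, 41.9 kcal/mol at ωB97M-V/def2-TZVP and 39.9 kcal/mol at B3LYP-D3(BJ)/def2-SVP.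

Next we look at the reaction energies, taking the levels in the same order as they stand on the board. The calculation gives a reaction energy of -31.8 kcal/mol in electronic energy between the minima at the two ends of the path at B3LYP/def2-SVP//B3LYP-D3(BJ)/def2-SVP in the gas phase. Next comes a reaction energy of -27.9 kcal/mol in electronic energy between the minima at the two ends of the path at M06-2X/def2-TZVP//B3LYP-D3(BJ)/def2-SVP in the gas phase. Then we have a reaction energy of -28.5 kcal/mol in electronic energy between the minima at the two ends of the path at ωB97M-V/def2-TZVP//B3LYP-D3(BJ)/def2-SVP in the gas phase. The geometry's own level gives a reaction energy of -31.9 kcal/mol in electronic energy between the minima at the two ends of the path at B3LYP-D3(BJ)/def2-SVP in the gas phase.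

Now we turn to the shifts of the barrier. For the dispersion term, the calculation finds that at B3LYP-D3(BJ)/def2-SVP, in electronic energy, the D3(BJ) dispersion term moves the barrier, counted from the minimum at the reactant end of the path, by 0.4 kcal/mol, which counts as about the same. For the next functional, going from B3LYP-D3(BJ)/def2-SVP to M06-2X/def2-TZVP//B3LYP-D3(BJ)/def2-SVP, in electronic energy in the gas phase, raises the barrier, counted from the minimum at the reactant end of the path, by 5.2 kcal/mol. For the remaining one, going from B3LYP-D3(BJ)/def2-SVP to ωB97M-V/def2-TZVP//B3LYP-D3(BJ)/def2-SVP, in electronic energy in the gas phase, raises the barrier, counted from the minimum at the reactant end of the path, by 2.0 kcal/mol.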